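The step as drawn is `[N-:8]=[N+:2]=[O:4].COc1cccc([C:5]#[C:1]C)c1>>COc1cccc(-[c:5]2[n:8][n:2][o:4][c:1]2C)c1`. Two bonds have to be made, O4-C1 and N8-C5, and each joins an end of the three-atom chain to an end of the alkyne. No bond is drawn as breaking outright. On the left C1-C5 is drawn triple, while O4-N2 and N2-N8 are drawn double, and all three stand inside the ring of the product. C1 carries the methyl group, and C5 carries the aryl ring with its methoxy group. The step drawn here, read from left to right, is a 1,3-dipolar cycloaddition of nitrous oxide to an alkyne.

What lies between the two sides? At the saddle point the reacting atoms C1, C5, N8, N2 and O4 form a ring of five atoms. That saddle point and the minima on both sides were optimised at B3LYP-D3(BJ)/def2-SVP, and every other level named below is a single point on those geometries.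

How high is the barrier, then, and what number does each level put on it? The level is B3LYP-D3(BJ)/def2-SVP in the gas phase, the energies are given in electronic energy and a barrier is counted from the separated molecules, unless something else is named. The geometry's own level gives the step a barrier of 24.4 kcal/mol at B3LYP-D3(BJ)/def2-SVP in the gas phase, in electronic energy, above the separated molecules. What comes out when only the basis set is changed? That single point yields a barrier of 27.8 kcal/mol at B3LYP-D3(BJ)/def2-TZVP//B3LYP-D3(BJ)/def2-SVP in the gas phase, in electronic energy, above the separated molecules.

And with another functional on those geometries? The calculation now arrives at a barrier of 29.3 kcal/mol at ωB97X-D/def2-SVP//B3LYP-D3(BJ)/def2-SVP in the gas phase, in electronic energy, above the separated molecules. A change of basis set within this series brings a barrier of 33.1 kcal/mol at ωB97X-D/def2-TZVP//B3LYP-D3(BJ)/def2-SVP in the gas phase, in electronic energy, above the separated molecules. The series closes with a barrier of 30.2 kcal/mol at ωB97X-D/6-311+G(d,p)//B3LYP-D3(BJ)/def2-SVP in the gas phase, in electronic energy, above the separated molecules. One functional remains, and its single point comes to a barrier of 30.1 kcal/mol at M06-2X/6-311+G(d,p)//B3LYP-D3(BJ)/def2-SVP in the gas phase, in electronic energy, above the separated molecules.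

What does each level give for the energy between the two ends of the step, the open chain and alkyne on one side and the ring on the other? The series opens with a -44.9 kcal/mol reaction energy at B3LYP-D3(BJ)/def2-SVP in the gas phase, in electronic energy, between the separate, relaxed molecules of the two sides. Its partner with the other basis set has a -39.1 kcal/mol reaction energy at B3LYP-D3(BJ)/def2-TZVP//B3LYP-D3(BJ)/def2-SVP in the gas phase, in electronic energy, between the separate, relaxed molecules of the two sides. The second functional starts from a -48.6 kcal/mol reaction energy at ωB97X-D/def2-SVP//B3LYP-D3(BJ)/def2-SVP in the gas phase, in electronic energy, between the separate, relaxed molecules of the two sides. Next stands a -43.0 kcal/mol reaction energy at ωB97X-D/def2-TZVP//B3LYP-D3(BJ)/def2-SVP in the gas phase, in electronic energy, between the separate, relaxed molecules of the two sides. Then comes a -45.1 kcal/mol reaction energy at ωB97X-D/6-311+G(d,p)//B3LYP-D3(BJ)/def2-SVP in the gas phase, in electronic energy, between the separate, relaxed molecules of the two sides. The remaining functional closes this list with a -45.3 kcal/mol reaction energy at M06-2X/6-311+G(d,p)//B3LYP-D3(BJ)/def2-SVP in the gas phase, in electronic energy, between the separate, relaxed molecules of the two sides.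

One question is still open: how far does each barrier lie from the one at the geometry's own level, taken in the same sequence? For the change of basis set alone, going from B3LYP-D3(BJ)/def2-SVP to B3LYP-D3(BJ)/def2-TZVP//B3LYP-D3(BJ)/def2-SVP, in electronic energy in the gas phase, raises the barrier, counted from the separated molecules, by 3.4 kcal/mol. Turning to the second functional, going from B3LYP-D3(BJ)/def2-SVP to ωB97X-D/def2-SVP//B3LYP-D3(BJ)/def2-SVP, in electronic energy in the gas phase, raises the barrier, counted from the separated molecules, by 4.9 kcal/mol. Within that series, going from B3LYP-D3(BJ)/def2-SVP to ωB97X-D/def2-TZVP//B3LYP-D3(BJ)/def2-SVP, in electronic energy in the gas phase, raises the barrier, counted from the separated molecules, by 8.7 kcal/mol. The series ends here: going from B3LYP-D3(BJ)/def2-SVP to ωB97X-D/6-311+G(d,p)//B3LYP-D3(BJ)/def2-SVP, in electronic energy in the gas phase, raises the barrier, counted from the separated molecules, by 5.8 kcal/mol. For the remaining functional, going from B3LYP-D3(BJ)/def2-SVP to M06-2X/6-311+G(d,p)//B3LYP-D3(BJ)/def2-SVP, in electronic energy in the gas phase, raises the barrier, counted from the separated molecules, by 5.7 kcal/mol.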